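As drawn, the reactant `C/[C:4]([N:9]=[C:3]=N)=[CH:7]/[CH2:1][CH:5]=O` is a chain in which the reacting atoms stand in a row. C5 is the carbon of the aldehyde group and is bonded to the methylene carbon C1. C1 is joined to C7, and C7 is doubly bonded to C4, which carries a methyl group and the nitrogen N9. N9 in turn is doubly bonded to C3, the middle carbon of a cumulated unit that ends in a further nitrogen. In the product `[H]/N=[C:3](/[N:9]=[C:4](/C)[CH:7]=[CH2:1])[CH:5]=O` the aldehyde group sits on C3. The bond C3-C5 forms and the bond C5-C1 breaks. Along the chain between them, C7-C1 rises to a double bond, C4-C7 drops to a single bond, C4-N9 rises to a double bond and C3-N9 drops to a single bond. The six atoms C5, C1, C7, C4, N9 and C3 make up the ring of the transition state.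

From the structures the forecaster reasoned that this is a migration of the aldehyde group across the conjugated chain, and it reasoned that such a shift would pass in a single passage with no intermediate. The forecaster pictured the electrons flowing out of the breaking bond through the chain toward C3, so it expected C5-C1 to change before C3-C5. The forecaster thought that the step should release energy, and it reasoned that this would keep the transition state near the middle of the path. For the barrier, the forecaster weighed an easily migrating group and a receptive C3 against the cost of breaking a full carbon-carbon single bond.

Two conventions are needed for the walk along the path: energies are given in electronic energy at B3LYP-D3(BJ)/def2-SVP in the gas phase, unless something else is named, and a barrier is counted from the minimum at the reactant end of the path, and bond orders are Wiberg bond orders in the IAO basis.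

The place to look at the reactant end is the aldehyde carbon and its two partners: at 4% of the stretch of the path in which the bonds change the electronic energy at B3LYP-D3(BJ)/def2-SVP in the gas phase is 14.3 kcal/mol above the minimum at the reactant end of the path, with C3-C5 at 2.30 Å (bond order 0.06), C5-C1 at 1.60 Å (0.93).

On the number of stages between this point and the product end, the blind forecast that the path would run in one stage holds: the path has a single stage.

The next question is where on this passage the top lies. On the position of the top, the forecast that the transition state would be central holds: judged by how far the bond changes have come, the transition state is central.

How high is that top? The calculation gives a barrier of 41.4 kcal/mol in electronic energy above the minimum at the reactant end of the path at B3LYP-D3(BJ)/def2-SVP in the gas phase. On the same geometries, the second method gives a barrier of 44.9 kcal/mol in electronic energy above the minimum at the reactant end of the path at ωB97M-V/def2-TZVP//B3LYP-D3(BJ)/def2-SVP in the gas phase. On the height, the blind forecast of 27.0 kcal/mol for the barrier in electronic energy above the minimum at the reactant end of the path at B3LYP-D3(BJ)/def2-SVP in the gas phase came out 14.4 kcal/mol too low.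

What remains is the relation between the two bonds at C5. On the sequence, the blind forecast that C5-C1 would change before C3-C5 along the path stays open: the calculation does not settle it.

Beyond the top, the same two distances at C5 are again the thing to look at, now near the product end: at 97% of the stretch of the path in which the bonds change the electronic energy at B3LYP-D3(BJ)/def2-SVP in the gas phase is 20.1 kcal/mol above the minimum at the reactant end of the path, with C3-C5 at 1.56 Å (bond order 0.90), C5-C1 at 2.45 Å (0.07).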